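Read from the drawing, `C[C:5](N)=[O:1].C[C:7](=O)[O:9]O>>C[C:7](=O)[O:1][C:5](C)(N)[O:9]O` places a methyl group and an amino group on C5 of acetamide, and a methyl group and a doubly bonded oxygen on C7 of peracetic acid. A class here gathers steps in which the same bonds change; in this step two carbon-oxygen bonds form, a carbon-oxygen bond breaks and a carbon-oxygen double bond becomes a single bond; its fellow members are steps that start from two molecules, from a public data set, recomputed here. The sorting looks at the changing bonds and at which of them share an atom, at nothing beyond in the molecules; the members hold up to 10 non-hydrogen atoms. In acetamide, C5 is the carbonyl carbon and O1 is its carbonyl oxygen. In peracetic acid, C7 is the carbonyl carbon, singly bonded to O9, the peroxy oxygen that is joined to the hydroxyl group. Two molecules enter the step and one leaves it. O9-C5 forms, joining the peroxy oxygen to the amide carbon. C7-O9 breaks, which detaches the acetyl unit of the peracid, C7 with its methyl group and doubly bonded oxygen, from the peroxy oxygen. C7-O1 forms, attaching that acetyl unit to the oxygen of the amide. C5-O1 drops to a single bond. At the saddle point the reacting atoms C5, O1, C7 and O9 form a ring of four atoms. In the product, C5 has four single bonds, to the methyl group, the amino group, O1 and O9; O1 bridges C5 and C7, and O9 now carries the hydroxyl group on C5. Barriers from the separated molecules, in electronic energy, in the gas phase, on geometries optimised at B3LYP-D3(BJ)/def2-SVP. At M06-2X/def2-TZVP this step's barrier is 39.0 kcal/mol, at ωB97M-V/def2-TZVP 37.8 kcal/mol: a move by -1.2 kcal/mol. That move has a median of -2.1 kcal/mol in its class (102 steps computed alike) and runs from -3.4 kcal/mol to -1.1 kcal/mol in eight of ten: this step lies inside that span. What carries over to a next step computed alike is the barrier at M06-2X/def2-TZVP plus the class's median, with an allowance of 1.3 kcal/mol, as an estimate of the barrier at ωB97M-V/def2-TZVP: in the class itself that held for eight of ten or more of the steps. Two distances for this step: 1.2 kcal/mol between its barriers at M06-2X/def2-TZVP and at ωB97M-V/def2-TZVP as they stand, 0.9 kcal/mol once the median is added (36.9 kcal/mol): the latter is within the allowance. The 102 steps counted include this step.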